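`COC(C)=[C:8]=[O:3].C[C:6](F)=[C:7]=O`

Bonds to account for: C6-C8 forms, C7-O3 forms, C6-C7 drops to a single bond, and C8-O3 drops to a single bond, all in the same step, with nothing breaking outright as drawn. The whole reaction, labels on: `COC(C)=[C:8]=[O:3].C[C:6](F)=[C:7]=O>>CO/C(C)=[C:8]1/[O:3][C:7](=O)[C@@:6]1(C)F`.

Both starting molecules are ketenes, so each has one central carbon with a double bond to an outer carbon and a double bond to an oxygen. One ketene is `COC(C)=[C:8]=[O:3]`. Its central carbon is C8 and its oxygen is O3, which means this molecule supplies one carbon and one oxygen to the new ring. Its outer carbon has no label and carries a methoxy group and a methyl group. The other ketene is `C[C:6](F)=[C:7]=O`. Here C7 is the central carbon and C6 is the outer carbon, with a fluorine and a methyl group directly on it. The oxygen on C7 has no label, and it keeps its double bond to C7 in the product.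

The product is `CO/C(C)=[C:8]1/[O:3][C:7](=O)[C@@:6]1(C)F`. It has a four-membered ring made of three carbons and one oxygen. Going round the ring, the atoms run C8, O3, C7, C6. C7 is now the carbonyl carbon of a cyclic ester, and O3 is the ring oxygen of that ester. C6 is a ring carbon that still holds its fluorine and methyl group, and it is drawn as a stereocentre with one definite configuration. C8 stays doubly bonded to the old outer carbon of its ketene, and that double bond now lies outside the ring. So the fluorine and one methyl group sit directly on a ring atom, while the methoxy group and the other methyl group sit on the alkene carbon one atom out from the ring.

A card of this reaction's class is counted over 37 reactions that we have computed ourselves, each with a path that joins its two ends; each is, as drawn, a [2+2] cycloaddition of two ketenes to a 4-alkylidene beta-lactone (the diketene type); all of them pair two disubstituted ketenes. The level is ωB97M-V/def2-TZVP//B3LYP-D3(BJ)/def2-SVP in the gas phase, the energies are electronic, and a barrier counts from the separated molecules. On the card the middle eight tenths of the barriers run from 12.7 kcal/mol to 23.3 kcal/mol, around a median of 16.9 kcal/mol. The card's test on itself: each member is left out in turn and given the median of the others; the mean absolute error is 3.6 kcal/mol, and 38% of the estimates lie within two kcal/mol. For this reaction the estimate, the median of the other members, is 17.0 kcal/mol. The barrier from the calculation itself is 10.1 kcal/mol. That lies under the lower end of the span of the card's middle eight tenths. The estimate is 6.9 kcal/mol too high; this miss is larger than the card's mean error, 3.6 kcal/mol. At the saddle point, for C6-C8 eight of ten of the card's reactions have 1.76 Å to 2.11 Å, the card estimates 1.99 Å, and the calculation gives 1.98 Å; for C7-O3 eight of ten of the card's reactions have 2.18 Å to 2.48 Å, the card estimates 2.35 Å, and the calculation gives 2.42 Å. By how far its bonds have changed, this is an early transition state.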